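`C[C:1]#[C:9][CH2:2][N@@+:7](C)(c1cccc([N+](=O)[O-])c1)[O-:6]`

In the reactant, nitrogen N7 carries a formal positive charge and four substituents: oxygen O6 with a formal negative charge, a methyl group, a phenyl ring with a nitro group in the meta position, and the methylene carbon C2. C2 is joined to C9, and C9 is joined by a triple bond to C1, which bears a second methyl group. The chain from O6 through N7, C2 and C9 ends at C1. The step as drawn is `C[C:1]#[C:9][CH2:2][N@@+:7](C)(c1cccc([N+](=O)[O-])c1)[O-:6]>>C[C:1](=[C:9]=[CH2:2])[O:6][N:7](C)c1cccc([N+](=O)[O-])c1`. As drawn, from left to right, this step is a [2,3] shift of propargylamine N-oxides to O-allenyl hydroxylamines. C1-O6 is the new bond, and C2-N7 breaks in the same step. C9-C2 gains double-bond character, while C1-C9, a triple bond on the left, is a double bond on the right. The formal charges on N7 and O6 are gone in the product, where these two atoms share a single bond. How high does the saddle point between the two structures lie, and how does that number change with the way it is quoted? Where does the step end relative to its start? The energies need a convention: unless something else is named, an energy here is an electronic energy at ωB97M-V/def2-TZVP on geometries from B3LYP-D3(BJ)/def2-SVP in the gas phase and a barrier is counted from the reactant at its lowest located minimum. The calculation finds a 20.7 kcal/mol barrier at ωB97M-V/def2-TZVP//B3LYP-D3(BJ)/def2-SVP in the gas phase, in electronic energy, above the reactant at its lowest located minimum for this saddle point. Across the levels, on the geometries optimised at B3LYP-D3(BJ)/def2-SVP, the saddle point's and those of the minima on both sides, the barrier in electronic energy above the reactant at its lowest located minimum in the gas phase comes to 13.2 kcal/mol at B3LYP-D3(BJ)/def2-SVP, 21.7 kcal/mol at M06-2X/6-311+G(d,p), 21.7 kcal/mol at M06-2X/def2-TZVP, 18.3 kcal/mol at ωB97X-D/def2-SVP and 20.7 kcal/mol at ωB97M-V/def2-TZVP. Three of these can be set against the level that produced the geometries. For the first of them, set against B3LYP-D3(BJ)/def2-SVP, M06-2X/6-311+G(d,p)//B3LYP-D3(BJ)/def2-SVP raises the barrier, counted from the reactant at its lowest located minimum, by 8.5 kcal/mol; both barriers are in electronic energy in the gas phase. For the second, set against B3LYP-D3(BJ)/def2-SVP, M06-2X/def2-TZVP//B3LYP-D3(BJ)/def2-SVP raises the barrier, counted from the reactant at its lowest located minimum, by 8.5 kcal/mol; both barriers are in electronic energy in the gas phase. For the third, set against B3LYP-D3(BJ)/def2-SVP, ωB97X-D/def2-SVP//B3LYP-D3(BJ)/def2-SVP raises the barrier, counted from the reactant at its lowest located minimum, by 5.1 kcal/mol; both barriers are in electronic energy in the gas phase. There remains the other end of the path, the product `[CH2:2]=[C:9]=[C:1](C)[O:6][N:7](C)c1cccc([N+](=O)[O-])c1`, with C1, C9 and C2 in a row joined by two double bonds and O6 on C1. The step has a -19.0 kcal/mol reaction energy at ωB97M-V/def2-TZVP//B3LYP-D3(BJ)/def2-SVP in the gas phase, in electronic energy, between the minima at the two ends of the path. The path has a -26.1 kcal/mol reaction energy at B3LYP-D3(BJ)/def2-SVP in the gas phase, in electronic energy, between the minima at the two ends of the path.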